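`C[C:11]1=[CH:1][CH2:4][C:6](c2ccco2)=[CH:5][CH2:9]1`

The six-membered carbon ring of the reactant carries a methyl group on C11 and a furyl group, bonded through the furan carbon next to oxygen, on C6: `C[C:11]1=[CH:1][CH2:4][C:6](c2ccco2)=[CH:5][CH2:9]1>>C[c:11]1[cH:1][cH:4][c:6](-c2ccco2)[cH:5][cH:9]1.[H][H]`. The step drawn here, read from left to right, is a loss of dihydrogen from a cyclohexa-1,4-diene to an arene. The reactant `C[C:11]1=[CH:1][CH2:4][C:6](c2ccco2)=[CH:5][CH2:9]1` holds two ring double bonds, C1-C11 and C5-C6, and two ring methylene carbons, C4 and C9, at opposite ring positions. C4 is joined to C1, which bears a hydrogen, and to C6, which bears the furyl group. C9 is joined to C11, which bears the methyl group, and to C5, which bears a hydrogen. Neither C4 nor C9 carries any group other than hydrogen: H4 is one of the two hydrogens on C4, and H9 is one of the two on C9. The product side has two molecules. One is `C[c:11]1[cH:1][cH:4][c:6](-c2ccco2)[cH:5][cH:9]1`, a benzene ring with its methyl and furyl groups at opposite ring positions. The other is dihydrogen, `[H][H]`, made up of H4 and H9. The new bond is H4-H9, and H4-C4 and C9-H9 are gone, which leaves one hydrogen each on C4 and C9. In the ring, C4-C1, C4-C6, C11-C9 and C9-C5 gain double-bond character, and C1-C11 and C5-C6 stand as ring bonds of the arene. The geometries come from B3LYP-D3(BJ)/def2-SVP and stay the same at both levels; reaction energies are differences between the separate, relaxed molecules of the two sides; the comparison is of electronic energies in the gas phase. The reaction energy of this step is 0.9 kcal/mol at B3LYP-D3(BJ)/def2-SVP, 3.8 kcal/mol at ωB97M-V/def2-TZVP, a shift of +2.9 kcal/mol. Among the 117 steps counted for this class, the same change of level shifts the reaction energy by +2.7 kcal/mol in the median, by +2.3 kcal/mol to +3.5 kcal/mol in eight of ten; this step is among those counted and lies inside that span. For a further step of this class, the reaction energy at ωB97M-V/def2-TZVP is estimated as the one at B3LYP-D3(BJ)/def2-SVP plus 2.7 kcal/mol, allowing 0.8 kcal/mol, that span's farthest reach from its median; the margin is on the shift between the two levels alone, not on how accurate either level is. Applied to this step, the rule turns 0.9 kcal/mol into 3.6 kcal/mol (plus 2.7 kcal/mol); at ωB97M-V/def2-TZVP the calculation gives 3.8 kcal/mol, 0.2 kcal/mol away, inside the margin.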